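`N#C[C:5]#[N+:6][O-:9].CO/[CH:4]=[CH:1]/C=O`

Which bonds change in this step, what sits at its reacting atoms, and what barrier does the calculation give for it? A cyano group sits on C5 of `N#C[C:5]#[N+:6][O-:9]`, a methoxy group on C4 and an aldehyde group on C1 of `CO/[CH:4]=[CH:1]/C=O`, and the product drawn is `CO[C@H:4]1[C:5](C#N)=[N:6][O:9][C@@H:1]1C=O`. As drawn, from left to right, this step is a 1,3-dipolar cycloaddition of a nitrile oxide to an alkene. In the nitrile oxide, C5 is triple-bonded to N6, which carries a formal positive charge and is joined to O9, which carries a formal negative charge. In the alkene, C4 and C1 each carry one hydrogen and are joined by the double bond. Two bonds form: C5-C4 joins the cyano-bearing carbon to the methoxy-bearing carbon, and O9-C1 joins the oxygen to the aldehyde-bearing carbon. C4-C1 drops to a single bond, and C5-N6 drops to a double bond. The product is a five-membered ring of C4, C5, N6, O9 and C1 with no formal charge on any atom, and C4 and C1 are drawn as stereocentres. The structures are the gas-phase ones throughout, and a solvent model is laid on them in single-point calculations; the level is B3LYP-D3(BJ)/def2-SVP throughout, and the kind of energy is electronic; each barrier stands above the separated molecules. For this step the calculation gives a barrier of 14.1 kcal/mol in the gas phase and of 16.6 kcal/mol in a conductor-like polarizable continuum model of acetonitrile: the change of medium shifts the barrier by +2.5 kcal/mol. Among the steps counted for the class, 1,540 in all, the median of the shifts is +1.6 kcal/mol, and +0.8 kcal/mol to +3.0 kcal/mol is the span of eight in ten; this step belongs to those counted and lies within that span. With a further step of the class in view, the barrier in the conductor-like model of acetonitrile is estimated as the one in the gas phase plus 1.6 kcal/mol; the margin on that is 1.4 kcal/mol, the span's greatest distance from the median; no error of a continuum model is in that margin, only the spread of the shift; more than half of the median shift is margin here (1.4 kcal/mol of 1.6 kcal/mol): the direction carries to a further step, the size much less so. For the step at hand, 14.1 kcal/mol plus 1.6 kcal/mol gives 15.7 kcal/mol; in the conductor-like model of acetonitrile the calculation finds 16.6 kcal/mol; the two lie 0.9 kcal/mol apart, inside the margin; the barrier in the gas phase, left as it is, lies 2.5 kcal/mol from the value computed in the conductor-like model of acetonitrile.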